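`CCc1cccc([C:6]#[N+:4][S-:5])c1.Br[C:2]#[CH:7]`

You have two bonds to make here, C6-C2 and S5-C7, and you can find both ends of each in `CCc1cccc([C:6]#[N+:4][S-:5])c1.Br[C:2]#[CH:7]>>CCc1cccc(-[c:6]2[n:4][s:5][cH:7][c:2]2Br)c1`. As drawn, from left to right, this step is a 1,3-dipolar cycloaddition of a nitrile sulfide to an alkyne. What are the two molecules? The nitrile sulfide `CCc1cccc([C:6]#[N+:4][S-:5])c1` is a chain of three atoms: C6 is triple-bonded to N4, and N4 is bonded to S5. N4 carries a formal positive charge and S5 a formal negative one. What sits on C6? A benzene ring, with an ethyl group meta to the point of attachment. The partner `[CH:7]#[C:2]Br` is a terminal alkyne: C2 bears a bromine atom, C7 bears a hydrogen atom, and a triple bond joins the two. Is there a bond to break outright? As drawn, none. And what do you get? The product `CCc1cccc(-[c:6]2[n:4][s:5][cH:7][c:2]2Br)c1` is neutral, with a five-membered ring that runs C6, N4, S5, C7, C2 and back to C6. C6-N4 and C2-C7, both drawn triple on the left, are ring bonds on the right. Every barrier is taken from the separated molecules; a solvent model enters by single points alone, on the geometries optimised in the gas phase; barriers are told in electronic energy, at B3LYP-D3(BJ)/def2-SVP. This step's barrier stands at 7.2 kcal/mol in the gas phase and at 8.4 kcal/mol in a conductor-like polarizable continuum model of toluene: the change of medium shifts the barrier by +1.2 kcal/mol. With 413 steps of this class counted, this change of medium moves the barrier by +1.3 kcal/mol in the median; +1.0 kcal/mol to +2.0 kcal/mol covers eight of ten steps; this step is one of the counted; it lies within that span. For a further step that belongs to this class, the class's rule gives that step's barrier in the conductor-like model of toluene as the one in the gas phase plus 1.3 kcal/mol, plus or minus 0.7 kcal/mol, the farthest that the span runs from its median; the margin takes up the spread of the shift: how near a continuum model comes to a real solvent is another matter; at 0.7 kcal/mol the margin is over half of the median's 1.3 kcal/mol: the rule says which way the barrier shifts rather than how far. For the step at hand, 7.2 kcal/mol plus 1.3 kcal/mol gives 8.5 kcal/mol, while the conductor-like model of toluene gives 8.4 kcal/mol, so that 0.1 kcal/mol lies between the two, inside the margin; the barrier in the gas phase, left as it is, lies 1.2 kcal/mol from the value computed in the conductor-like model of toluene.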